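A: How high is the barrier when an amide turns about its carbon-nitrogen bond?

B: The source of both geometries and energies is OrbMol v2 (a neural network potential). Take this drawing first: `c1cc[c:6]([C:2]([N:4]([c:5]2cc(c(Cl)cc2)-c2nc3ncccc3o2)[CH3:1])=[O:3])cc1`, case A. Now the partner: `[O:16]=[C:14]([CH2:15][S:8](=O)(C)=[O:12])[NH:10][c:7]1cccc(C)[c:11]1-c1cccc(S(=O)(c2c(sc(/C(=N\[H])[NH2:9])c2)SC)=O)c1`, case B.

A: What kind of motion do these pair share?

B: In each the step is a rotation about the bond from carbon to nitrogen of an N-aryl amide. Both carbonyl carbons, C2 and C14, hold an oxygen and a nitrogen, and both nitrogens, N4 and N10, carry a benzene ring.

A: The differences start at those nitrogens. N4 carries the methyl group C1, where N10 carries the hydrogen H10. C2 bears a phenyl ring through C6, while C14 bears a methylene group, C15, joined to the sulfonyl sulfur S8.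

B: Look farther out as well. The ring at C5 holds a chlorine and an oxazole fused to a pyridine. The ring at C7 has C11 as its neighbour, and C11 holds another benzene ring, which leads through a sulfonyl group to a thiophene.

A: Begin with case A, and watch which group on N4 faces the carbonyl oxygen. What happens there?

B: C1 and C5 of case A trade places: C1 is on the side of O3 at the start, C5 at the end. C2-N4 of case A is 1.38 Å at the start, 1.45 Å in the transition state and 1.39 Å at the end. A turn about C2-C6 of case A comes with the motion, and a turn about N4-C5 of case A comes with the motion.

A: What does that motion cost?

B: The measure is gas-phase electronic energy, from the starting minimum. The path crosses a saddle point 10.5 kcal/mol above the start for case A. Each barrier comes from one starting conformer only. The step of case A ends 3.3 kcal/mol above its start.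

A: Now case B, with the same watch on N10. What trades places there?

B: C7 and H10 of case B trade places: C7 is on the side of O16 at the start, H10 at the end. The torsion angle O16-C14-N10-C7 of case B goes from about 0° at the start to -69° at the saddle point and to about 180° at the end. At the saddle point the dihedral angle O16-C14-N10-H10 of case B comes to 49°; it is about 160° at the start and about 0° at the end. At the transition state C7 and H10 of case B straddle the carbonyl plane and lean toward O16. C14-N10 of case B is 1.36 Å at the start, 1.44 Å in the transition state and 1.35 Å at the end. The total of the bond angles around N10 of case B reads about 325° at the saddle point, against 357° at the start and 360° at the end.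

A: And the arm that runs from C14 out to the sulfonyl group?

B: A turn about C14-C15 of case B comes with the motion. The torsion angle N10-C14-C15-S8 of case B is about 75° at the start, 103° at the transition state and about 145° at the end. C14-C15 of case B is 1.52 Å at the start, 1.51 Å at the saddle point and 1.52 Å at the end. On the ring side, at the saddle point the twist about C7-N10 (zero when flat) of case B comes to about 80°; it is about 70° at the start and about 80° at the end.

A: H9 sits on a nitrogen of the group attached to the thiophene, and O12 sits on S8. How far apart do they lie along the path?

B: The distance H9···O12 of case B is 3.4 Å at the start, 2.2 Å in the transition structure and 2.1 Å at the end.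

A: What does this path cost?

B: The climb reaches a saddle point 17.1 kcal/mol above the start for case B. Counted from the start, the final form of case B is 2.6 kcal/mol higher. Add to the tally 14.5 kcal/mol for the reverse step of case B. The potential imitates ωB97M-V/def2-TZVPD.

A: How do the pair compare?

B: Case B has the higher barrier, 6.6 kcal/mol above that of case A.

A: Read that gap with care, then, given all the atoms beyond the amide.

B: The molecules differ in more than the groups beside the axis.

A: How far did the search go?

B: A single transition state was located per molecule, and others may exist.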